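`C=[CH:5][N:4](O)[CH2:3][NH:8]C`

Four atoms, C3, N4, C5 and N8, make up the ring of reacting atoms at the saddle point of the step `C=[CH:5][N:4](O)[CH2:3][NH:8]C>>O[N:4]=[CH2:3].C=[CH:5][NH:8]C`. In this step a carbon-nitrogen bond forms, two carbon-nitrogen bonds break and a carbon-nitrogen single bond becomes a double bond; the steps of its class, steps that start from one molecule, taken from a public data set and computed anew, all share this pattern of bonds between the same elements. For the class it counts which bonds change and which of them share an atom, nothing else in the molecule; no member has more than 10 non-hydrogen atoms. The reactant `C=[CH:5][N:4](O)[CH2:3][NH:8]C` is one open-chain molecule in which the methylene carbon C3 links two nitrogen atoms. N4 bears three groups: a hydroxyl group, C3 and a vinyl group attached through C5. C5 carries one hydrogen and is double-bonded to a terminal methylene carbon. N8, on the other side of C3, carries a methyl group and one hydrogen, and the drawing shows it unbonded to C5. No atom in the drawing carries a formal charge. Four bonds change in the same step. N8-C5 forms, while N4-C5 and C3-N8 break. C3-N4 rises to a double bond. The one molecule separates into two. In `[CH2:3]=[N:4]O`, the new double bond joins C3 to N4, leaving N4 with the hydroxyl group and C3 with two hydrogens. In `C=[CH:5][NH:8]C`, the new bond gives N8 the vinyl group beside its methyl group and its hydrogen. In this class one molecule passes through the saddle point; level, geometries and harmonic frequencies: B3LYP-D3(BJ)/def2-SVP, gas phase; both barriers count from the minimum at the reactant end of the path. To the electronic barrier is added the change in zero-point energy, the energy that a molecule's vibrations keep even at absolute zero. With zero-point energy the barrier of this step reads 64.1 kcal/mol, in electronic energy 65.7 kcal/mol: they differ by the correction, -1.6 kcal/mol. Four in five of 156 counted steps of the class show a correction from -3.6 kcal/mol to -1.6 kcal/mol, median -2.5 kcal/mol; this step's correction lies at the upper end of that range. The rule to carry over: electronic barrier less 2.5 kcal/mol gives the barrier with zero-point energy, within 1.1 kcal/mol for at least four in five counted steps. The rule's answer for this step is 63.2 kcal/mol, the calculated barrier 64.1 kcal/mol; they part by 0.9 kcal/mol: inside the margin.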